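The question is which bonds have to be made and broken in the step `Cc1ccc([C:2](/[CH:6]=[CH:8]\[CH:1]=[CH2:9])=[O:3])cc1>>Cc1ccc([C:2]2=[CH:6][CH:8]=[CH:1][CH2:9][O:3]2)cc1`, and how high its barrier is. The step drawn here, read from left to right, is a 6 pi electrocyclic ring closure. C9-O3 is the one bond to be made: it joins the end of the carbon chain to the carbonyl oxygen. No bond has to be broken outright as drawn, and the other five changes are changes of order. C9-C1 drops to a single bond, C8-C6 drops to a single bond, and C2-O3 drops to a single bond. C1-C8 rises to a double bond, and C6-C2 rises to a double bond.

The reactant is an open-chain ketone. Its carbonyl carbon C2 carries O3, a para-tolyl group and a chain of four carbons, C6, C8, C1 and C9. Along the six labelled atoms, read from O3 to C9, three double bonds alternate with two single bonds. The double bond between C6 and C8 is drawn cis, with C2 and C1 on the same side. C9 is a terminal methylene with two hydrogens; C6, C8 and C1 bear one hydrogen each; C2 bears none. The methyl group stands para to C2 on the aryl ring, and that ring takes no part in the bond changes as drawn.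

New in the product is a six-membered ring holding one oxygen. O3 is now an ether oxygen between C2 and C9, C9 is a ring methylene, and C2 bears the para-tolyl group.

Both barriers are electronic energies in the gas phase, counted from the reactant at its lowest located minimum, on geometries from B3LYP-D3(BJ)/def2-SVP. Between B3LYP-D3(BJ)/def2-SVP and B3LYP-D3(BJ)/def2-TZVP this step's barrier moves by +0.2 kcal/mol: from 21.8 kcal/mol to 22.0 kcal/mol. Eight of ten of the 171 steps of its class computed alike show a move between +0.1 kcal/mol and +1.0 kcal/mol, with a median of +0.6 kcal/mol: this step lies inside that span. For a next step of this class computed alike: add the class's median to the barrier at B3LYP-D3(BJ)/def2-SVP and allow for 0.5 kcal/mol: so near the sum came to the barrier at B3LYP-D3(BJ)/def2-TZVP in eight of ten or more of these steps. Tried on this step: 22.4 kcal/mol expected, 22.0 kcal/mol found at B3LYP-D3(BJ)/def2-TZVP: off by 0.4 kcal/mol, inside the allowance.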